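The reactant `O/[C:1](=[CH:4]/[C-:9]=[NH2+:8])[CH:7]1O[CH2:5]1` carries an epoxide ring of three atoms, made of C7, C5 and an oxygen, attached through C7 to the enol carbon C1. C1 bears a hydroxyl group and is drawn with a double bond to C4. C4 in turn is joined to C9, which is drawn with a negative formal charge and a double bond to the positively charged nitrogen N8 with its two hydrogens. C5 is the methylene member of the epoxide. The product `O[C:1]1=[CH:7]O[CH2:5][C:9]([NH2:8])=[CH:4]1` is a ring of six atoms in which the former epoxide oxygen links C7 and C5, and in which N8 has become an amino group on C9.

Comparing the two drawings gives the list of changes. C5-C9 forms. C5-C7 breaks, while both carbon-oxygen bonds of the epoxide remain. Along the chain, C9-N8 drops to a single bond, C9-C4 rises to a double bond, C1-C4 drops to a single bond and C1-C7 rises to a double bond. The methylene carbon thus passes from C7 to C9, and the reacting atoms C5, C7, C1, C4 and C9 form a ring of five atoms at the transition state.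

Three questions are left open by the drawings. How high is the barrier? Where on the path does the transition state lie? And how do the lengths and bond orders of C5-C9 and C5-C7 stand at given points between the two ends?

Two conventions are needed for what comes next: by bond order is meant the Wiberg bond order in the IAO basis, by charge the IAO charge; and the level is B3LYP-D3(BJ)/def2-SVP in the gas phase and the energies are given in electronic energy, unless something else is named; a barrier is counted from the minimum at the reactant end of the path.

On the climb, the thing to look at is the methylene carbon C5 and its distances to its old and its new partner: at 24% of the stretch of the path in which the bonds change the electronic energy at B3LYP-D3(BJ)/def2-SVP in the gas phase is 41.9 kcal/mol above the minimum at the reactant end of the path, with C5-C9 at 2.31 Å (bond order 0.22), C5-C7 at 1.68 Å (0.73). As to the location of the saddle point, the transition state lies at 31% of the stretch of the path in which the bonds change, and judged by how far the bond changes have come, the transition state is early. The calculation gives for this summit a barrier of 43.6 kcal/mol in electronic energy above the minimum at the reactant end of the path at B3LYP-D3(BJ)/def2-SVP in the gas phase. A single-point energy on the same geometries yields a barrier of 47.9 kcal/mol in electronic energy above the minimum at the reactant end of the path at ωB97M-V/def2-TZVP//B3LYP-D3(BJ)/def2-SVP in the gas phase.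

For the two bonds at C5 the computed progress can be quoted separately. C5-C7 reaches half of its change at 37% of the stretch of the path in which the bonds change. C5-C9 reaches half of its change at 44% of that stretch. On the overall form of the profile, the path runs in one stage.

What remains to inspect is the product end, where the same two distances describe the six-membered ring as it closes: at 100% of the stretch of the path in which the bonds change the electronic energy at B3LYP-D3(BJ)/def2-SVP in the gas phase is 23.3 kcal/mol below the minimum at the reactant end of the path, with C5-C9 at 1.73 Å (bond order 0.90), C5-C7 at 2.24 Å (0.02).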